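`CS[C:5](=[S:9])[O:1][c:7]1ccccc1C(F)(F)F>>CS[C:5]([S:9][c:7]1ccccc1C(F)(F)F)=[O:1]`

`CS[C:5](=[S:9])[O:1][c:7]1ccccc1-c1ccc(Br)cc1>>CS[C:5]([S:9][c:7]1ccccc1-c1ccc(Br)cc1)=[O:1]`

Read from left to right, both reactions drawn here are of one class: each is a 1,3 shift of an aryl group from oxygen to sulfur in O-aryl thiono compounds.

The reacting core is the same in the trifluoromethyl member and the 4-bromophenyl member. Carbon C5 carries a methylsulfanyl group, a double bond to sulfur S9 and a single bond to oxygen O1, and O1 is bonded to C7 of a benzene ring. In both reactions C7-S9 forms and C7-O1 breaks, so the aryl ring passes from O1 to S9 across the three-atom chain O1, C5, S9. As drawn, O1-C5 rises to a double bond and C5-S9 drops to a single bond. The methylsulfanyl group stands on C5 at both ends of the reaction.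

The two members differ in one group, which stands on the ring carbon adjacent to C7. In the trifluoromethyl member this group is a trifluoromethyl group. In the 4-bromophenyl member it is a second benzene ring, joined by a carbon-carbon single bond and carrying bromine para to that link. The changed group is thus attached next to an atom that gains and loses a bond, and it stands on none of the reacting atoms itself. Each product has a carbonyl group at C5, with O1 as its oxygen, and S9 links C5 to the ring at C7.

Gaps of 1.0 kcal/mol or less are left uncalled; all barriers here are electronic energies in the gas phase; the zero of both barriers is the reactant at its lowest located minimum; the energies at both levels rest on the geometries optimised at B3LYP-D3(BJ)/def2-SVP.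

At B3LYP-D3(BJ)/def2-SVP one finds a barrier of 40.2 kcal/mol for the trifluoromethyl member and of 40.8 kcal/mol for the 4-bromophenyl member: 0.6 kcal/mol apart, and so too close to call.

At ωB97M-V/def2-TZVP the calculation gives 40.9 kcal/mol for the trifluoromethyl member and 42.5 kcal/mol for the 4-bromophenyl member; the trifluoromethyl member's is the lower by 1.6 kcal/mol.

With the change of level the trifluoromethyl member's barrier moves by +0.7 kcal/mol and the 4-bromophenyl member's by +1.7 kcal/mol: the gap (the 4-bromophenyl member's barrier less the trifluoromethyl member's) goes from +0.6 kcal/mol to +1.6 kcal/mol and so moves by 1.0 kcal/mol.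

For the 160 pairs counted in this class, which 145 reactions make up, the median size of a barrier's move is 1.7 kcal/mol, that of a gap's move 0.2 kcal/mol; 0.4 kcal/mol or less is the move of eight gaps in ten; 41 of the pairs have a gap that is called at B3LYP-D3(BJ)/def2-SVP: at ωB97M-V/def2-TZVP the order is kept in 33 of these, turned round in none and too close to call in 8; this pair is among those counted.

Should a further pair of this class come up, take the gap at B3LYP-D3(BJ)/def2-SVP as the estimate of the gap at ωB97M-V/def2-TZVP, usually to within 0.4 kcal/mol; against a gap's 0.2 kcal/mol, a barrier's own median move is 1.7 kcal/mol: twice as much or more; how true either level is lies outside these numbers.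

This pair's own move of the gap, 1.0 kcal/mol, lies beyond the 0.4 kcal/mol that covers eight cases of ten; and an order that cannot be called at B3LYP-D3(BJ)/def2-SVP is called at ωB97M-V/def2-TZVP: the lower barrier is the trifluoromethyl member's.

How often such an estimate holds was counted on some computed cases of the class; for further cases it may hold less often.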